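`C=CC[N:7]=[N+:1]=[N-:6].COCC[C:5]#[CH:2]>>C=CC[n:7]1[n:1][n:6][c:5](CCOC)[cH:2]1`

`C=CC[N:7]=[N+:1]=[N-:6].c1coc(C[C:5]#[CH:2])n1>>C=CC[n:7]1[n:1][n:6][c:5](Cc2ncco2)[cH:2]1`

One class holds both reactions shown: taken from left to right as drawn, either one is a 1,3-dipolar cycloaddition of an azide to an alkyne.

One group separates the two structures: the methoxymethyl member has a methoxymethyl group where the oxazol-2-yl member has an oxazol-2-yl group, a five-membered ring of one oxygen, one nitrogen and three carbons, attached through the carbon between its oxygen and its nitrogen. The left-hand side of each reaction holds two molecules, allyl azide and a terminal alkyne that carries the group in question. The right-hand side holds one molecule, built around a five-membered ring of N7, N1, N6, C5 and C2, in which N7 bears the allyl group, C2 bears a hydrogen and C5 bears the side chain. In both members, the right-hand side has two bonds that the left-hand side has not, N7-C2 and N6-C5, and no pair of atoms bonded on the left is parted on the right. C2-C5, a triple bond on the left, is a ring bond on the right, and the formal charges on N1 and N6 are gone. The changed group stands not on an atom whose bonds change but on a neighbour of one. A methylene lies between it and C5, which is an alkyne carbon on the left-hand side and a ring carbon on the right-hand side.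

Two reaction energies within 1.0 kcal/mol of each other are too close to call; otherwise the more negative one is named as the lower; the four numbers rest on the structures optimised in the gas phase; the level B3LYP-D3(BJ)/def2-SVP and electronic energy are common to the four reaction energies; either member's reaction energy is a difference between the separate, relaxed molecules of the two sides: right-hand side less left-hand side.

For the reaction energy in the gas phase the calculation returns -76.7 kcal/mol for the methoxymethyl member and -78.4 kcal/mol for the oxazol-2-yl member, so that the oxazol-2-yl member lies 1.7 kcal/mol lower.

The methoxymethyl member's reaction energy in a conductor-like polarizable continuum model of toluene amounts to -77.3 kcal/mol, the oxazol-2-yl member's to -78.4 kcal/mol; the difference comes to 1.1 kcal/mol, and the lower value belongs to the oxazol-2-yl member.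

The difference, the oxazol-2-yl member's reaction energy less the methoxymethyl member's, is what a formal exchange would cost or give: the oxazol-2-yl member's reaction forwards together with the methoxymethyl member's backwards.

On going from the gas phase to the conductor-like model of toluene the reaction energy of the methoxymethyl member shifts by -0.6 kcal/mol, the one of the oxazol-2-yl member by 0.0 kcal/mol; the difference between the two changes by 0.6 kcal/mol, from -1.7 kcal/mol to -1.1 kcal/mol.

For 420 pairs from 327 reactions of the class, signs aside, the median is 0.6 kcal/mol for a reaction energy's shift and 0.2 kcal/mol for a difference's change, and 0.6 kcal/mol bounds the change in eight pairs out of ten; 264 pairs can be ranked in the gas phase, and in the conductor-like model of toluene the ranking is unchanged in 237, reversed in none and lost, as too close, in 27; this pair was itself counted.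

For a pair of the class that was not counted, estimate the difference in the conductor-like model of toluene by the one in the gas phase; eight times out of ten the two lie within 0.6 kcal/mol; the ranking is kept in 237 of 264 ranked pairs; for a single reaction energy the median shift is 0.6 kcal/mol, two times the difference's 0.2 kcal/mol or more; what is measured is the change of medium, not the error of the continuum model.

This pair's own difference changes by 0.6 kcal/mol between the two settings, within the rule's 0.6 kcal/mol; the ranking is the same both times: the oxazol-2-yl member lies lower in the gas phase and in the conductor-like model of toluene.

How often such an estimate holds was counted on some computed cases of the class; for further cases it may hold less often.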